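`C[S@:8](=[O:5])[S:9][CH2:2]C1CC1`

The reactant is built around two linked sulfur atoms. S8 carries a methyl group and a doubly bonded oxygen, O5, and is joined to S9. S9 is bonded to C2, a methylene carbon that bears the cyclopropyl group, whose ring has three carbons. One of the two hydrogens on C2 is named H2. The atoms O5, S8, S9, C2 and H2 thus form a short chain with oxygen at one end and hydrogen at the other. The step as drawn is `C[S@:8](=[O:5])[S:9][CH2:2]C1CC1>>C[S:8][OH:5].C1CC1[CH:2]=[S:9]`. As drawn, from left to right, this step is a syn elimination of a thiosulfinate over five centres, giving a thiocarbonyl compound and a sulfenic acid.

Reading the two sides against each other, H2-O5 forms, H2-C2 breaks and S9-S8 breaks. The drawn structures also show C2-S9 rising to a double bond, while S8-O5 drops to a single bond. On the product side, S8 keeps the methyl group and is joined to O5, which now holds the former H2. S9 stays on C2, next to the cyclopropyl group. The hydrogen therefore travels from carbon to oxygen, and two molecules leave the step. At the transition state the reacting atoms form a ring of five atoms.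

How high is that saddle point? From which starting point is its height counted? How does the number respond when the energy is evaluated by other methods on the same geometries? And what does a surrounding medium do to it?

To put a number on the height, one convention is needed: unless something else is named, an energy here is an electronic energy at ωB97M-V/def2-TZVP on geometries from B3LYP-D3(BJ)/def2-SVP in the gas phase and a barrier is counted from the reactant at its lowest located minimum. The step then faces a barrier of 29.0 kcal/mol in electronic energy above the reactant at its lowest located minimum at ωB97M-V/def2-TZVP//B3LYP-D3(BJ)/def2-SVP in the gas phase.

The path itself begins at a minimum of its own, and this gives a second starting point. From there the same saddle point carries a barrier of 27.5 kcal/mol in electronic energy above the minimum at the reactant end of the path at ωB97M-V/def2-TZVP//B3LYP-D3(BJ)/def2-SVP in the gas phase.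

Next comes the method. With the geometries held fixed, only the evaluation of the energy varies: one set of structures, the saddle point and the minima on both sides as optimised at B3LYP-D3(BJ)/def2-SVP, gives a barrier in electronic energy above the reactant at its lowest located minimum in the gas phase of 18.2 kcal/mol at B3LYP-D3(BJ)/def2-SVP, 22.4 kcal/mol at M06-2X/6-311+G(d,p), 18.3 kcal/mol at PBE0-D3(BJ)/def2-SVP, 29.5 kcal/mol at ωB97X-D/def2-TZVP and 29.0 kcal/mol at ωB97M-V/def2-TZVP. Each of these values can also be read as a shift against the method that supplied the geometries. From B3LYP-D3(BJ)/def2-SVP to PBE0-D3(BJ)/def2-SVP//B3LYP-D3(BJ)/def2-SVP the barrier, counted from the reactant at its lowest located minimum, moves by 0.1 kcal/mol: the two values count as about the same; both barriers are in electronic energy in the gas phase. From B3LYP-D3(BJ)/def2-SVP to M06-2X/6-311+G(d,p)//B3LYP-D3(BJ)/def2-SVP the barrier, counted from the reactant at its lowest located minimum, rises by 4.2 kcal/mol; both barriers are in electronic energy in the gas phase. From B3LYP-D3(BJ)/def2-SVP to ωB97X-D/def2-TZVP//B3LYP-D3(BJ)/def2-SVP the barrier, counted from the reactant at its lowest located minimum, rises by 11.3 kcal/mol; both barriers are in electronic energy in the gas phase.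

The medium is the last variable, with four continuum treatments, two for each of two solvents. The barrier, counted from the reactant at its lowest located minimum, moves by 0.2 kcal/mol on the way from the gas phase into a conductor-like polarizable continuum model of toluene, at B3LYP-D3(BJ)/def2-SVP, in electronic energy: the two values count as about the same, and the barrier, counted from the reactant at its lowest located minimum, moves by 0.5 kcal/mol on the way from the gas phase into the SMD (solvation model based on density) continuum model of toluene, at B3LYP-D3(BJ)/def2-SVP, in electronic energy: the two values count as about the same. The barrier, counted from the reactant at its lowest located minimum, moves by 0.4 kcal/mol on the way from the gas phase into a conductor-like polarizable continuum model of acetonitrile, at B3LYP-D3(BJ)/def2-SVP, in electronic energy: the two values count as about the same, and the barrier, counted from the reactant at its lowest located minimum, moves by 0.3 kcal/mol on the way from the gas phase into the SMD (solvation model based on density) continuum model of acetonitrile, at B3LYP-D3(BJ)/def2-SVP, in electronic energy: the two values count as about the same.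

What remains is where the step leads. The path has a reaction energy that comes to 2.9 kcal/mol in electronic energy between the minima at the two ends of the path at B3LYP-D3(BJ)/def2-SVP in the gas phase. The same path has a reaction energy that comes to 11.9 kcal/mol in electronic energy between the minima at the two ends of the path at ωB97M-V/def2-TZVP//B3LYP-D3(BJ)/def2-SVP in the gas phase.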